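Look at what is drawn: `C(=O)(OC/C(C)=C1\[CH2:8]N(C1=O)C(=O)CCC)C.c1cccc2C([N:6](C(c21)=O)[O:4])=O>>O(C(=O)C)C/C(=C1\[CH:8]N(C(CCC)=O)C1=O)C.O=C1[N:6](C(=O)c2c1cccc2)[OH:4]`. The reaction is a hydrogen atom transfer to the phthalimide N-oxyl radical. On the left you have the substrate, a four-membered lactam with a butanoyl group on its ring nitrogen. C8 carries H8 and sits between that nitrogen and the ring carbon bearing the exocyclic alkene. Its partner is the phthalimide oxyl, with the radical oxygen O4 on N6. Which bonds must change? C8-H8 breaks and H8-O4 forms. On the right, C8 is the radical carbon and O4 bears the former H8.

The forecaster was given the drawings, the changing bonds, the method and what was asked, but no number. What would you do with only that? The forecaster reasoned that a radical at C8 should spread into the alkene as an allyl system. It thought the ring nitrogen would help only weakly, since its lone pair should be committed to the butanoyl group and the lactam carbonyl. The forecaster argued that the acyl groups on nitrogen should weaken the polar match with the oxyl radical. It concluded that the carbon-hydrogen bond should be a little weaker than the oxygen-hydrogen bond formed, and that the step should be mildly exothermic or close to thermoneutral. From this one would expect a nearly symmetric transition state, slightly early, with C8-H8 and H8-O4 close to each other in length. The forecaster reasoned that allylic activation should lower the barrier; it thought the poor polar match and the small ring should raise it.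

Now to the calculation. For the numbers, barriers count from the partners' complex, as gas-phase electronic energy. Geometries and energies stem from OrbMol v2, which is a neural network potential. The potential mimics ωB97M-V with def2-TZVPD. Every electronic energy holds a correction from a small network trained on like steps at the potential's target DFT level.

How high is the step? It carries a 26.1 kcal/mol barrier, and the blind guess of 13.0 kcal/mol for the barrier ended up 13.1 kcal/mol too low. What of the balance between the two sides? The computed step has an energy of reaction of 8.0 kcal/mol between the minima at either end, the products lying together as one complex. At this level and between these minima the step is uphill, and the guess of a mildly exothermic or nearly thermoneutral step came out too low. The barrier is counted from a single arrangement and conformer of the partners, and a lower one may exist.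

Take the oxygen side next. Here you find H8-O4 measuring 0.98 Å in the path's last minimum. Against that stands H8-O4 at 1.20 Å at the saddle point, and the forecast of 1.27 Å for H8-O4 came out 0.07 Å too long. Beside O4 lies N6-O4, with N6-O4 at 1.25 Å at the path's start, N6-O4 at 1.32 Å at the saddle point and N6-O4 at 1.36 Å at the product end.

And the bond that breaks? The computation returns C8-H8 at 1.09 Å at the reactant end of the path. Alongside that comes C8-H8 at 1.33 Å in the transition state, and the forecast of 1.26 Å for C8-H8 turned out 0.07 Å too short. Zero-point energy is left out of the electronic energies, and a hydrogen moves in this step. A hydrogen bond that is not drawn joins the former H8 to a carbonyl oxygen (three bonds from C8) at the end.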